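`F/[CH:3]=[CH:7]/[CH:6]=[CH2:9].O=C1C=C(F)C(=O)[CH:8]=[CH:2]1`

Six atoms form the ring in which the bonds change: C3, C7, C6 and C9 from the diene, C8 and C2 from the ring partner `O=C1C=CC(=O)C(F)=C1`, which is the same in both reactions. The transition state is exo in each member. With the fluoro diene, the reaction runs `F/[CH:3]=[CH:7]/[CH:6]=[CH2:9].O=C1C=C(F)C(=O)[CH:8]=[CH:2]1>>O=C1C=C(F)C(=O)[C@H:8]2[CH2:9][CH:6]=[CH:7][C@H:3](F)[C@@H:2]12`. Two bonds form, C9-C8 and C3-C2. C6-C7 rises to a double bond, and C9-C6, C7-C3 and C8-C2 each drop to a single bond.

The one thing changed is the group on C3. In the fluoro member, `[CH2:9]=[CH:6]/[CH:7]=[CH:3]/F`, that group is a fluorine; in the methyl member, `[CH2:9]=[CH:6]/[CH:7]=[CH:3]/C`, it is a methyl group. C3 is itself a reacting atom: it gains a bond, C3-C2, and the swapped group stands directly on the ring of six. What does this one swap do to the barrier? In which direction does it go, and by how much? Energies are given in electronic energy at ωB97M-V/def2-TZVP//B3LYP-D3(BJ)/def2-SVP in the gas phase, unless something else is named, and a barrier is counted from the separated molecules. In the calculation, going from the methyl member to the fluoro member raises the barrier in electronic energy above the separated molecules at ωB97M-V/def2-TZVP//B3LYP-D3(BJ)/def2-SVP in the gas phase by 2.4 kcal/mol, from 14.5 kcal/mol to 16.9 kcal/mol.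

Now the transition state of each member. The charges are IAO charges and the bond orders are of Wiberg's kind, in the IAO basis, at B3LYP-D3(BJ)/def2-SVP. C3-C2 forms at the atom that carries the swapped group. C9-C8 forms at the other end of the diene. In the fluoro member, has C3-C2 come further than C9-C8? C9-C8 and C3-C2 are about equally far along at the transition state of the fluoro member. How evenly do the bonds change in each member? The synchronicity at the transition state of the fluoro member, 0.95, is larger than that at the transition state of the methyl member, 0.85. Where along the path does the saddle point sit? The transition state is early in both members.

Next come the overall progress of the two new bonds and the carbons at the other corners of the ring. The two members are about the same in the mean share of their change in bond order that the two forming bonds have made, the charge on C9, the charge on C8 and the charge on C2, all at the transition state. That leaves C3, the atom with the swapped group. What charge does it carry? The charge on C3 at the transition state of the methyl member, -0.06 e, is more negative than that at the transition state of the fluoro member, 0.20 e.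

Where does the step end, once the new ring is closed? The reaction energy in electronic energy between the separate, relaxed molecules of the two sides at ωB97M-V/def2-TZVP//B3LYP-D3(BJ)/def2-SVP in the gas phase for the fluoro member, -45.7 kcal/mol, is lower than that for the methyl member, -43.8 kcal/mol. A final look at the two barriers: the barrier in electronic energy above the separated molecules at B3LYP-D3(BJ)/def2-SVP in the gas phase for the fluoro member, 10.2 kcal/mol, is higher than that for the methyl member, 7.0 kcal/mol.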